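A forecaster working from the structures alone could see the atoms, their connections, the formal charges and the bonds that change, and could see no computed energy, length or charge. The reaction as drawn is `CC(=O)[C:9]#[N+:1][S-:6].C[C:3](C)=[CH:7]CC#N>>CC(=O)[C:9]1=[N:1][S:6][C@H:7](CC#N)[C:3]1(C)C`. As drawn, from left to right, this step is a 1,3-dipolar cycloaddition of a nitrile sulfide to an alkene. Partner A is `CC(=O)[C:9]#[N+:1][S-:6]`, which bears N1, S6 and C9, and partner B is `C[C:3](C)=[CH:7]CC#N`, which bears C3 and C7. In partner A, C9 carries an acetyl group and is joined to N1 by a triple bond, and N1 is joined to S6; the drawing puts a formal positive charge on N1 and a formal negative charge on S6. In partner B, C3 carries two methyl groups, C7 carries a hydrogen and a methylene group that ends in a cyano group, and C3-C7 is the drawn double bond. Two bonds form, C9-C3 and S6-C7. C3-C7 drops to a single bond, and C9-N1 is drawn triple on the left and double on the right. The drawn product is a five-membered ring that bears the acetyl group, the two methyl groups and the chain with the cyano group.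

The forecast had to reach three things from this drawing: the lengths of the two new bonds at the transition state, the place of that transition state on the path, and the height of the barrier. The forecaster expected C9-C3 to stay noticeably stretched at the transition state because the two methyl groups on C3 should hamper the approach to C9. The forecaster reasoned that a large sulfur atom should give a long final bond to carbon, and that S6-C7 should stay long at the transition state. The forecaster reasoned that a linear, charge-separated dipole would become a neutral ring with a strong release of energy, and it concluded that the transition state should be early. The forecaster also reasoned that the loss of translational and rotational freedom should lift the free-energy barrier above the electronic one, which it expected to stay small.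

In the calculation, the path runs in one stage, and the transition state has a single imaginary frequency of 372i cm-1. Across the carbon-carbon gap the optimised structure has a C9-C3 distance of 2.21 Å at the transition state. The forecast of 2.40 Å for C9-C3 is 0.19 Å longer than the calculated value. The sulfur-carbon gap comes next, with an S6-C7 distance of 2.76 Å. The forecast of 2.50 Å for S6-C7 is 0.26 Å shorter than the calculated value. For scale, the path ends with a C9-C3 distance of 1.54 Å at the product end of the path and an S6-C7 distance of 1.85 Å.

Bond orders are the next measure, and charges are IAO charges and bond orders are Wiberg bond orders in the IAO basis, at B3LYP-D3(BJ)/def2-SVP. The bond order of C9-C3 at the transition state, 0.30, and that of S6-C7, 0.26, are about the same. The two drawn multiple bonds appear as C9-N1 with a bond order of 2.10 at the transition state and C3-C7 with a bond order of 1.55. C9-C3 has covered 32% of the way to its product bond order, and S6-C7 has covered 27% of the way to its product bond order. The two forming bonds have made 29% of their change in bond order on average, and the structure shows a synchronicity of 0.92 at the transition state. The blind forecast that the transition state would be early holds: this is an early transition state.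

The motion across the saddle point has its own division: C9-C3 makes up 78% of the stretching of the two forming bonds in the imaginary mode, and S6-C7 makes up 22% of the stretching of the two forming bonds in the imaginary mode. Charge moves between the partners as well. Partner B has given up 0.04 e of charge at the transition state, and partner A has taken up 0.04 e of charge at the transition state. The charge at the sulfur end runs from -0.04 e on S6 at the reactant end of the path to 0.06 e on S6 at the transition state.

The energies remain, and what follows is free energy (low modes after Grimme, 1 atm) at PBE0-D3(BJ)/def2-TZVP on geometries from B3LYP-D3(BJ)/def2-SVP in the gas phase wherever nothing else is named, with each barrier counted from the separated molecules. The frontier orbitals come before the barrier. Partner A has the HOMO of partner A at -6.5 eV at B3LYP-D3(BJ)/def2-SVP and the LUMO of partner A at -2.7 eV at B3LYP-D3(BJ)/def2-SVP. Partner B has the HOMO of partner B at -7.1 eV at B3LYP-D3(BJ)/def2-SVP and the LUMO of partner B at -0.1 eV at B3LYP-D3(BJ)/def2-SVP. The gap from the HOMO of partner A to the LUMO of partner B at B3LYP-D3(BJ)/def2-SVP, 6.4 eV, is larger than the gap from the HOMO of partner B to the LUMO of partner A at B3LYP-D3(BJ)/def2-SVP, 4.4 eV. Next comes the energy balance at the transition state. The electronic distortion energy of partner B at B3LYP-D3(BJ)/def2-SVP in the gas phase, 10.2 kcal/mol, is smaller than that of partner A, 17.8 kcal/mol. The 17.8 kcal/mol of electronic energy to distort partner A, the 10.2 kcal/mol of electronic energy to distort partner B and the electronic interaction energy of -25.2 kcal/mol between them add up to the barrier of 2.8 kcal/mol in electronic energy above the separated molecules at B3LYP-D3(BJ)/def2-SVP in the gas phase. For the step as a whole, the calculation gives a -33.9 kcal/mol reaction energy in free energy (low modes after Grimme, 1 atm) between the separate, relaxed molecules of the two sides at PBE0-D3(BJ)/def2-TZVP//B3LYP-D3(BJ)/def2-SVP in the gas phase. The climb to the transition state comes out as a barrier of 22.2 kcal/mol in free energy (low modes after Grimme, 1 atm) above the separated molecules at PBE0-D3(BJ)/def2-TZVP//B3LYP-D3(BJ)/def2-SVP in the gas phase. The blind forecast of 22.0 kcal/mol for the barrier in free energy (low modes after Grimme, 1 atm) above the separated molecules at PBE0-D3(BJ)/def2-TZVP//B3LYP-D3(BJ)/def2-SVP in the gas phase lies 0.2 kcal/mol under the calculated value and counts as a hit.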